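What number is "the barrier" of the step below, and how does that number depend on the kind of energy and on the point from which it is counted?

The step as drawn is `c1ccc([C:6]#[N+:2][S-:4])cc1.Fc1cccc([C:3]#[CH:5])c1>>Fc1cccc(-[c:3]2[s:4][n:2][c:6](-c3ccccc3)[cH:5]2)c1`. On the left, a phenyl ring sits on C6, which is triply bonded to N2. N2 carries the positive formal charge, and S4, at the end of the chain, carries the negative one. In the other reactant, C3 bears a phenyl ring with a fluorine atom in the meta position, and C5, the terminal carbon, bears one hydrogen. Two bonds form: C6-C5 and S4-C3. The product holds a five-membered ring. In it, the phenyl ring still sits on C6, the fluorinated ring on C3 and the hydrogen on C5.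

The step drawn here, read from left to right, is a 1,3-dipolar cycloaddition of a nitrile sulfide to an alkyne.

Three questions are open. How high does the saddle point of this step stand? How far does that number move from one kind of energy to the next? And which zero does it stand on?

The level is ωB97M-V/def2-TZVP//B3LYP-D3(BJ)/def2-SVP in the gas phase, the energies are given in electronic energy and a barrier is counted from the separated molecules, unless something else is named. The bare electronic energy comes out as a barrier of 11.5 kcal/mol in electronic energy above the separated molecules at ωB97M-V/def2-TZVP//B3LYP-D3(BJ)/def2-SVP in the gas phase.

Now the ladder of energy kinds can be climbed one rung at a time. The next rung carries a barrier of 11.7 kcal/mol in electronic energy with zero-point energy above the separated molecules at ωB97M-V/def2-TZVP//B3LYP-D3(BJ)/def2-SVP in the gas phase. The rung above it carries a barrier of 11.7 kcal/mol in enthalpy above the separated molecules at ωB97M-V/def2-TZVP//B3LYP-D3(BJ)/def2-SVP in the gas phase. What happens once free energy enters? The calculation places the step at a barrier of 22.8 kcal/mol in free energy (harmonic, 1 atm) above the separated molecules at ωB97M-V/def2-TZVP//B3LYP-D3(BJ)/def2-SVP in the gas phase. Changing the treatment of the low modes leads to a barrier of 24.8 kcal/mol in free energy (low modes after Grimme, 1 atm) above the separated molecules at ωB97M-V/def2-TZVP//B3LYP-D3(BJ)/def2-SVP in the gas phase.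

One choice remains within free energy. The standard state of a free energy for dissolved species is the agreed reference concentration at which every species is taken to be present. The harmonic treatment then stands at a barrier of 21.0 kcal/mol in free energy (harmonic, 1 M) above the separated molecules at ωB97M-V/def2-TZVP//B3LYP-D3(BJ)/def2-SVP in the gas phase. The treatment after Grimme stands at a barrier of 22.9 kcal/mol in free energy (low modes after Grimme, 1 M) above the separated molecules at ωB97M-V/def2-TZVP//B3LYP-D3(BJ)/def2-SVP in the gas phase.

From where is the climb counted? Every barrier up to here starts at the separated molecules. The two partners also form a complex at the reactant end of the path, and that minimum is a starting point of its own. Counted from it, the step has a barrier of 20.2 kcal/mol in electronic energy above the complex of the two partners at ωB97M-V/def2-TZVP//B3LYP-D3(BJ)/def2-SVP in the gas phase. For the free energy with the low modes after Grimme, the same starting point carries a barrier of 20.2 kcal/mol in free energy (low modes after Grimme, 1 atm) above the complex of the two partners at ωB97M-V/def2-TZVP//B3LYP-D3(BJ)/def2-SVP in the gas phase. How far apart do the two zeros lie?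

Counted from the complex of the two partners the barrier in electronic energy at B3LYP-D3(BJ)/def2-SVP in the gas phase is 10.7 kcal/mol higher than counted from the separated molecules. One caution: in a basis of this size each partner borrows the other's basis functions once the two are close, which lowers the complex and the transition state by a few kcal/mol against the separated molecules (basis-set superposition).

Where does the step lead? The path ends at the product with its new ring.

The step has a reaction energy of -77.5 kcal/mol in electronic energy between the minima at the two ends of the path at ωB97M-V/def2-TZVP//B3LYP-D3(BJ)/def2-SVP in the gas phase.

The path shows a reaction energy of -69.6 kcal/mol in electronic energy between the minima at the two ends of the path at B3LYP-D3(BJ)/def2-SVP in the gas phase.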